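What the forecaster could see: the two structures, which bonds change, the level and the medium. What it could not see: any number from the calculation. These notes start from the drawing too.

The step is `Fc1ccc([SiH2:9][CH2:8][C:6]#[N:3])cc1>>Fc1ccc([SiH2:9][N:3]=[C:6]=[CH2:8])cc1`. As drawn, from left to right, this step is a 1,3 shift of silicon from carbon to nitrogen in alpha-silyl nitriles.

Left side: Si9 carries the fluorinated benzene ring and two hydrogens, and it is bonded to the methylene carbon C8. C8 is bonded to the nitrile carbon C6, and C6 is triply bonded to N3. Right side: Si9 still carries the ring and its two hydrogens, but it now sits on N3, and the chain from N3 through C6 to C8 has two double bonds. C8 keeps its two hydrogens. Read across the arrow, Si9-N3 forms and Si9-C8 breaks. C8-C6 rises to a double bond, and C6-N3 drops to a double bond. Nothing changes in the ring as drawn.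

The forecaster pictured Si9 bridging C8 and N3. It reasoned that silicon could expand its coordination for a moment. The forecaster argued that long, polarizable bonds would let silicon reach both ends of the chain at once. It thought that bending the nitrile at C6 and flattening the methylene end would cost energy, and that the barrier should carry that cost. The two sides should lie roughly level in energy, with the nitrile side perhaps a little more stable. The transition state should then stand roughly midway along the path. Si9-C8 would be stretched well beyond its normal length without being broken. Si9-N3 would be partly formed and somewhat longer than a normal silicon-nitrogen single bond. The forecaster concluded that the transition state would be central. It guessed a figure for the barrier and for each of the two lengths.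

Now the calculation. The saddle point between the two structures has a single imaginary frequency of 407i cm-1, and the path runs in one stage. Si9-N3 makes up 51% of the stretching of the two forming and breaking bonds in the imaginary mode, and Si9-C8 makes up 49% of the stretching of the two forming and breaking bonds in the imaginary mode.

Take the bond that breaks. The reactant has Si9-C8 at 1.92 Å at the reactant end of the path. The optimised saddle point has Si9-C8 at 2.39 Å at the transition state; the forecast of 2.35 Å for Si9-C8 came out 0.04 Å too short, which counts as a hit.

Over on nitrogen, the saddle point has Si9-N3 at 2.25 Å. The forecast of 2.05 Å for Si9-N3 came out 0.20 Å too short. The computed product has Si9-N3 at 1.76 Å at the product end of the path.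

Now the electrons. By bond order is meant the Wiberg bond order in the IAO basis, by charge the IAO charge, at B3LYP-D3(BJ)/def2-SVP. Around silicon, the saddle point carries a bond order of 0.24 for Si9-N3 at the transition state and a bond order of 0.26 for Si9-C8. Through C6, the same point carries a bond order of 1.30 for C8-C6 and a bond order of 2.35 for C6-N3.

For Si9 the charges are a charge of 0.81 e on Si9 at the reactant end of the path and a charge of 0.96 e on Si9 at the transition state. N3 comes with a charge of -0.25 e on N3 at the reactant end of the path and a charge of -0.35 e on N3 at the transition state. C8 has a charge of -0.55 e on C8 at the reactant end of the path and a charge of -0.55 e on C8 at the transition state.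

How far along is each bond? Si9-N3 has covered 26% of the way to its product bond order, and Si9-C8 has covered 72% of the way to its product bond order. Si9-C8 is further along than Si9-N3 at the transition state. The two forming and breaking bonds have made 49% of their change in bond order on average at the transition state, and the calculation assigns a synchronicity of 0.53 at the transition state. The blind forecast that the transition state would be central holds: this is a central transition state.

Energies come at the end of these notes. Energies are given in free energy (harmonic, 1 atm) at ωB97X-D/def2-TZVP//B3LYP-D3(BJ)/def2-SVP in the gas phase, unless something else is named, and a barrier is counted from the reactant at its lowest located minimum. The step as drawn comes with a reaction energy of 8.4 kcal/mol in free energy (harmonic, 1 atm) between the separate, relaxed molecules of the two sides at ωB97X-D/def2-TZVP//B3LYP-D3(BJ)/def2-SVP in the gas phase. At this level, the two sides lie further apart in energy than the forecaster guessed.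

Next, the continuum models. Going from the gas phase to a conductor-like polarizable continuum model of toluene at B3LYP-D3(BJ)/def2-SVP, in electronic energy, raises the barrier, counted from the reactant at its lowest located minimum, by 1.1 kcal/mol. Going from the gas phase to a conductor-like polarizable continuum model of acetonitrile at B3LYP-D3(BJ)/def2-SVP, in electronic energy, raises the barrier, counted from the reactant at its lowest located minimum, by 2.1 kcal/mol.

Finally, the height of the climb itself. Keeping the structures of the saddle point and of the minima on both sides as B3LYP-D3(BJ)/def2-SVP gave them, the barrier in free energy (harmonic, 1 atm) above the reactant at its lowest located minimum in the gas phase is 53.8 kcal/mol at B3LYP-D3(BJ)/def2-SVP, 52.9 kcal/mol at B3LYP/6-31G(d), 51.1 kcal/mol at B3LYP-D3(BJ)/def2-TZVP, 49.2 kcal/mol at M06-2X/def2-TZVP and 52.5 kcal/mol at ωB97X-D/def2-TZVP. The blind forecast of 38.0 kcal/mol for the barrier in free energy (harmonic, 1 atm) above the reactant at its lowest located minimum at ωB97X-D/def2-TZVP//B3LYP-D3(BJ)/def2-SVP in the gas phase came out 14.5 kcal/mol too low.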